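All four paths start from the same two molecules, the diene `C=C/C=C/C` and the alkene `C=CC(N)=O`, which carries an amide group. With labels on the reacting atoms they read `C/[CH:3]=[CH:4]/[CH:5]=[CH2:8]` and `NC(=O)[CH:2]=[CH2:6]`. C3 of the diene carries the methyl group, and C8 is its bare methylene end. C2 of the alkene carries the amide group, and C6 is its methylene end. Every path ties these four end atoms into new bonds and leaves a ring in the product. At each transition state the reacting atoms form a ring of six atoms, with the diene s-cis. The changes along the chain are also shared: C8-C5, C4-C3 and the bond between C2 and C6 each drop to a single bond, and C5-C4 rises to a double bond.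

The fork lies in which ends meet. On the ortho paths C8-C6 and C3-C2 form, as in `C/[CH:3]=[CH:4]/[CH:5]=[CH2:8].NC(=O)[CH:2]=[CH2:6]>>C[C@@H:3]1[CH:4]=[CH:5][CH2:8][CH2:6][C@@H:2]1C(N)=O`, and the carbon with the amide group ends up bonded to the carbon with the methyl group. On the meta paths C8-C2 and C3-C6 form, as in `C/[CH:3]=[CH:4]/[CH:5]=[CH2:8].NC(=O)[CH:2]=[CH2:6]>>C[C@@H:3]1[CH:4]=[CH:5][CH2:8][C@@H:2](C(N)=O)[CH2:6]1`, and C6 ends up between those two carbons. Each of these two pairings then goes by two names, endo and exo, with the same bonds changing under both names. Endo ortho leads to `C[C@@H]1C=CCC[C@@H]1C(N)=O`, exo ortho to `C[C@@H]1C=CCC[C@H]1C(N)=O`, endo meta to `C[C@H]1C=CC[C@@H](C(N)=O)C1` and exo meta to `C[C@@H]1C=CC[C@@H](C(N)=O)C1`.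

That leaves three things open. How far has each new bond come at each transition state? How high is each barrier? Can any one of the four be named ahead of its neighbours? By bond order is meant the Wiberg bond order in the IAO basis, at B3LYP-D3(BJ)/def2-SVP.

Start with endo ortho. Which of its two new bonds is the tighter contact? C8-C6 at the transition state of the endo ortho path, 2.09 Å, is shorter than C3-C2, 2.46 Å. How far have they come? C8-C6 stands at 44% of its change in bond order at the transition state of the endo ortho path, and C3-C2 stands at 27% of its change in bond order. Now the energy of that structure. What follows is electronic energy at ωB97M-V/def2-TZVP on geometries from B3LYP-D3(BJ)/def2-SVP in the gas phase wherever nothing else is named, with each barrier counted from the separated molecules. For this path the calculation gives a 17.4 kcal/mol barrier in electronic energy above the separated molecules at ωB97M-V/def2-TZVP//B3LYP-D3(BJ)/def2-SVP in the gas phase on the endo ortho path.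

Exo meta joins the other pairs of ends. What do its two contacts look like? C8-C2 at the transition state of the exo meta path, 2.37 Å, is longer than C3-C6, 2.14 Å. In bond order, C8-C2 stands at 31% of its change in bond order at the transition state of the exo meta path, and C3-C6 stands at 41% of its change in bond order. Next comes a 17.5 kcal/mol barrier in electronic energy above the separated molecules at ωB97M-V/def2-TZVP//B3LYP-D3(BJ)/def2-SVP in the gas phase on the exo meta path.

Exo ortho makes the same two bonds as endo ortho. Its contacts? C8-C6 at the transition state of the exo ortho path, 2.05 Å, is shorter than C3-C2, 2.50 Å. In bond order, C8-C6 stands at 46% of its change in bond order at the transition state of the exo ortho path, and C3-C2 stands at 26% of its change in bond order. This structure comes to a 16.7 kcal/mol barrier in electronic energy above the separated molecules at ωB97M-V/def2-TZVP//B3LYP-D3(BJ)/def2-SVP in the gas phase on the exo ortho path.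

Endo meta makes the same two bonds as exo meta. Its contacts? C8-C2 at the transition state of the endo meta path, 2.35 Å, is longer than C3-C6, 2.16 Å. In bond order, C8-C2 stands at 30% of its change in bond order at the transition state of the endo meta path, and C3-C6 stands at 40% of its change in bond order. The climb here comes out as an 18.1 kcal/mol barrier in electronic energy above the separated molecules at ωB97M-V/def2-TZVP//B3LYP-D3(BJ)/def2-SVP in the gas phase on the endo meta path.

Now the paths side by side, beginning with the two ortho names. The barrier in electronic energy above the separated molecules at ωB97M-V/def2-TZVP//B3LYP-D3(BJ)/def2-SVP in the gas phase of the endo ortho path and that of the exo ortho path lie 0.7 kcal/mol apart, which counts as about the same. For this pair, the exo ortho path and the endo ortho path lie too close to name a winner. Across the two meta names, the barrier in electronic energy above the separated molecules at ωB97M-V/def2-TZVP//B3LYP-D3(BJ)/def2-SVP in the gas phase on the exo meta path, 17.5 kcal/mol, and that on the endo meta path, 18.1 kcal/mol, are about the same. The spread over all four is a range of 1.4 kcal/mol between the lowest and the highest value of the barrier in electronic energy above the separated molecules at ωB97M-V/def2-TZVP//B3LYP-D3(BJ)/def2-SVP in the gas phase in the series.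

Two questions on the structures remain. On exo ortho, which new bond has come further? C8-C6 is further along than C3-C2 at the transition state of the exo ortho path. And where along the way from the two molecules to the ring do these structures stand? In the calculation, the transition state is early in all four paths.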